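Read the drawing with me and ask what sits on the reacting atoms: `FC(F)(F)c1ccc([N:3]=[N+:4]=[N-:1])cc1.c1coc(C[C:5]#[CH:7])n1>>FC(F)(F)c1ccc(-[n:3]2[n:4][n:1][cH:7][c:5]2Cc2ncco2)cc1`. N3 carries the aryl ring with its trifluoromethyl group, C7 carries a hydrogen, and C5 carries a methylene group that bears an oxazol-2-yl ring. In the other member a difluoromethyl group stands in place of that ring, in `[CH:7]#[C:5]CC(F)F`, and the azide `[N-:1]=[N+:4]=[N:3]c1ccc(C(F)(F)F)cc1` stays as it is. Where does the change sit? It sits on the methylene carbon's other side, and that methylene stands next to C5. N3-C5 and N1-C7 form in both members.

What would you guess from the structures alone? The forecaster reasoned that both groups acted through induction alone, and it expected each to raise the barrier a little. The forecaster judged the difluoromethyl group the stronger withdrawing group, which would put its barrier marginally above the other. The forecaster thought the oxazole ring could stack with the aryl ring in the complex, and it reasoned that this would lift that barrier by a comparable amount. The two effects should nearly cancel, and the forecaster expected the two barriers to come out about the same, with a residual gap.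

The setting, unless another is named: electronic energy, ωB97M-V/def2-TZVP//B3LYP-D3(BJ)/def2-SVP, the gas phase, with a barrier measured from the complex of the two partners. The blind forecast that the two barriers would come out about the same does not hold: the barrier in electronic energy above the complex of the two partners at ωB97M-V/def2-TZVP//B3LYP-D3(BJ)/def2-SVP in the gas phase for the difluoromethyl member, 25.7 kcal/mol, is higher than that for the oxazol-2-yl member, 24.5 kcal/mol. As to the size of the gap, the blind forecast of 0.5 kcal/mol for the gap between the two barriers in electronic energy above the complex of the two partners at ωB97M-V/def2-TZVP//B3LYP-D3(BJ)/def2-SVP in the gas phase came out 0.7 kcal/mol too small. Going from one member to the other in the calculation, the barrier in electronic energy above the complex of the two partners at ωB97M-V/def2-TZVP//B3LYP-D3(BJ)/def2-SVP in the gas phase of the oxazol-2-yl member lies 1.2 kcal/mol below that of the difluoromethyl member.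

Now open each transition state. The change stands next to C5. The bond to ask about is N3-C5, and beside it N1-C7. N3-C5 at the transition state of the oxazol-2-yl member, 2.27 Å, is longer than N1-C7, 2.08 Å. Turn to the other group and you find that N1-C7 at the transition state of the difluoromethyl member, 2.09 Å, is shorter than N3-C5, 2.26 Å.

By bond order is meant the Wiberg bond order in the IAO basis, at B3LYP-D3(BJ)/def2-SVP. With that in hand, how far have the bonds come, and how evenly? The two members are about the same in the N3-C5 distance, the N1-C7 distance, the mean share of their change in bond order that the two forming bonds have made and the synchronicity, all at the transition state. And the place on the path? The transition state is early in both members.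

Where does the step end? The reaction energy in electronic energy between the minima at the two ends of the path at ωB97M-V/def2-TZVP//B3LYP-D3(BJ)/def2-SVP in the gas phase for the difluoromethyl member, -64.2 kcal/mol, and that for the oxazol-2-yl member, -64.9 kcal/mol, are about the same.

And with the method that made the geometries? The calculation gives a barrier of 20.0 kcal/mol in electronic energy above the complex of the two partners at B3LYP-D3(BJ)/def2-SVP in the gas phase for the oxazol-2-yl member, and beside it a barrier of 20.7 kcal/mol in electronic energy above the complex of the two partners at B3LYP-D3(BJ)/def2-SVP in the gas phase for the difluoromethyl member.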